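`O=[C:4]1[CH2:6][CH:9]=[C:1](C(F)(F)F)[CH2:7][O:2]1>>O=[C:4]=[O:2].FC(F)(F)[C:1]([CH:9]=[CH2:6])=[CH2:7]`

`CC(C)(C)[C:1]1=[CH:9][CH2:6][C:4](=O)[O:2][CH2:7]1>>CC(C)(C)[C:1]([CH:9]=[CH2:6])=[CH2:7].O=[C:4]=[O:2]`

Taken from left to right as drawn, the one reaction is a retro-hetero-Diels-Alder loss of carbon dioxide from a 3,6-dihydro-2-pyranone to a diene and so is the other.

The single change between the two structures is the group on C1: a trifluoromethyl group in the trifluoromethyl member, a tert-butyl group in the tert-butyl member. Everything else I note here goes for both members at once. On the left of each reaction stands one molecule, a six-membered ring. Going round it: C4, C6, C9, C1, C7, O2, with a carbonyl oxygen on C4 and a double bond between C9 and C1. On the right stand two molecules: carbon dioxide, made up of C4, its carbonyl oxygen and O2, and an open-chain diene with the carbon chain C6, C9, C1, C7. Two ring bonds break: C6-C4 and C7-O2. C6-C9 rises to a double bond, and so do C1-C7 and O2-C4. C9-C1 drops to a single bond. Where the group stands: directly on C1 on both sides, an atom whose own bonds change, and on the right an inner carbon of the diene. C1 is one bond away from C7, an end of the broken C7-O2, and two bonds away from C6, an end of the broken C6-C4.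

Either member's reaction energy is a difference between the separate, relaxed molecules of the two sides: right-hand side less left-hand side; reaction energies are ranked with their signs, the more negative being the lower, and not ranked at 1.0 kcal/mol or less apart; the same structures, those optimised in the gas phase, are used in both media; neither the kind of energy nor the level changes: each number is an electronic reaction energy at B3LYP-D3(BJ)/def2-SVP.

The trifluoromethyl member's reaction energy in the gas phase amounts to 2.7 kcal/mol, the tert-butyl member's to 6.0 kcal/mol; the difference comes to 3.3 kcal/mol, and the lower value belongs to the trifluoromethyl member.

Taken in a conductor-like polarizable continuum model of acetonitrile, the reaction energy is 6.2 kcal/mol in the trifluoromethyl member's case and 9.9 kcal/mol in the tert-butyl member's, so that the trifluoromethyl member lies 3.7 kcal/mol lower.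

The difference, the tert-butyl member's reaction energy less the trifluoromethyl member's, is what a formal exchange would cost or give: the tert-butyl member's reaction forwards together with the trifluoromethyl member's backwards.

As the medium changes, the trifluoromethyl member's reaction energy shifts by +3.5 kcal/mol, the tert-butyl member's by +3.9 kcal/mol; that takes the difference from +3.3 kcal/mol to +3.7 kcal/mol: a change of 0.4 kcal/mol.

Within the class (300 counted pairs from 247 reactions), one reaction energy shifts by 3.2 kcal/mol and a pair's difference by 0.5 kcal/mol (median sizes); in eight pairs out of ten the difference changes by 1.0 kcal/mol at most; ranking is possible in the gas phase for 215 pairs: in the conductor-like model of acetonitrile the ranking comes out the same in 198, opposite in 1, too close to call in 16; this pair is part of that count.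

For one more pair from the class, carry the difference in the gas phase over unchanged; eight times out of ten the difference in the conductor-like model of acetonitrile lies within 1.0 kcal/mol of that; the lower member stays the lower in 198 of 215 pairs that can be ranked; one reaction energy alone shifts by 3.2 kcal/mol in the median, at least double the 0.5 kcal/mol of a difference; the 1.0 kcal/mol reflects how the differences scatter, not how accurate the continuum model is.

Held against that rule, this pair's difference changes by 0.4 kcal/mol, within the rule's 1.0 kcal/mol; the trifluoromethyl member stays the lower member, in the gas phase and in the conductor-like model of acetonitrile.

How often such an estimate holds was counted on some computed cases of the class; for further cases it may hold less often.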